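`C1CC1[C:4]([CH:3]=[CH2:7])=[O:9].C1[CH:1]=[CH:5]1`

The bonds change within a ring of six reacting atoms at the saddle point: C7, C3, C4 and O9 of the enone `C=CC(=O)C1CC1`, and C1 and C5 of cyclopropene, `C1=CC1`. The labelled reaction is `C1CC1[C:4]([CH:3]=[CH2:7])=[O:9].C1[CH:1]=[CH:5]1>>C1CC1[C:4]1=[CH:3][CH2:7][C@H:1]2C[C@H:5]2[O:9]1`. Read from the drawn structures, C7-C1 forms and O9-C5 forms. C7-C3 drops to a single bond, C3-C4 rises to a double bond, C4-O9 drops to a single bond, and C1-C5 drops to a single bond. The product `[CH:3]1=[C:4](C2CC2)[O:9][C@@H:5]2C[C@@H:1]2[CH2:7]1` holds a new six-membered ring with one oxygen atom, fused to the three-membered ring that cyclopropene brings along; the cyclopropyl group on C4 takes no part in the bond changes. The approach located in the calculation is the endo one.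

The case is of interest here as an example of how a single number, the barrier, depends on the level at which it is evaluated. The saddle point and the minima on both sides were optimised once; each further level is a single point on those structures. A convention is needed for what comes next: the level is B3LYP-D3(BJ)/def2-SVP in the gas phase and the energies are given in electronic energy, unless something else is named; a barrier is counted from the separated molecules. How high is the barrier at the geometry's own level, and what do the two other levels give for the same saddle point? What does each level give for the reaction energy? By how much does each barrier differ from that of the geometry's own level?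

As for the barriers, on the geometries optimised at B3LYP-D3(BJ)/def2-SVP, the saddle point's and those of the minima on both sides, the barrier in electronic energy above the separated molecules in the gas phase comes to 5.6 kcal/mol at B3LYP-D3(BJ)/def2-SVP, 12.8 kcal/mol at B3LYP/6-31G(d) and 8.9 kcal/mol at B3LYP-D3(BJ)/def2-TZVP.

The reaction energies are treated apart. The geometry's own level yields a -54.5 kcal/mol reaction energy in electronic energy between the separate, relaxed molecules of the two sides at B3LYP-D3(BJ)/def2-SVP in the gas phase. The first of the single-point evaluations comes to a -47.7 kcal/mol reaction energy in electronic energy between the separate, relaxed molecules of the two sides at B3LYP/6-31G(d)//B3LYP-D3(BJ)/def2-SVP in the gas phase. The remaining one returns a -47.3 kcal/mol reaction energy in electronic energy between the separate, relaxed molecules of the two sides at B3LYP-D3(BJ)/def2-TZVP//B3LYP-D3(BJ)/def2-SVP in the gas phase.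

What remains is the difference of each single-point barrier from the reference value, for this one saddle point and these levels alone. For the first, in electronic energy in the gas phase, the change from B3LYP-D3(BJ)/def2-SVP to B3LYP/6-31G(d)//B3LYP-D3(BJ)/def2-SVP raises the barrier, counted from the separated molecules, by 7.2 kcal/mol. For the other, in electronic energy in the gas phase, the change from B3LYP-D3(BJ)/def2-SVP to B3LYP-D3(BJ)/def2-TZVP//B3LYP-D3(BJ)/def2-SVP raises the barrier, counted from the separated molecules, by 3.3 kcal/mol.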